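Look at `[N-:5]=[N+:9]=[O:1].c1ccc(C[C:7]#[CH:8])nc1>>c1ccc(C[c:7]2[o:1][n:9][n:5][cH:8]2)nc1`, and ask which bonds have to be made: O1-C7 and N5-C8. As drawn, from left to right, this step is a 1,3-dipolar cycloaddition of nitrous oxide to an alkyne. What do you have on the left? Two molecules. One is an open chain of three atoms, with O1 at one end, N5 at the other and N9 in the middle; N9 bears the formal plus charge and N5 the formal minus charge. The other is an alkyne with C7 and C8 as its triple-bonded carbons. C8 is the terminal carbon and carries a hydrogen. C7 carries a methylene group, and that group links it to a pyridine ring at the ring carbon beside the ring nitrogen. And on the right? You have one molecule with no formal charges, in which the methylene group now stands on a five-membered ring of C7, O1, N9, N5 and C8. Which end of the chain goes to which carbon? O1-C7 forms at the carbon with the methylene group, and N5-C8 forms at the carbon with the hydrogen. What is lost? O1-N9, drawn double on the left, drops to a single bond. C7-C8, drawn triple on the left, is a ring bond on the right.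

A reaction energy here is the product side's energy less the reactant side's, taken between the separate, relaxed molecules of the two sides; the geometries, the harmonic frequencies and the energies all come from one level, B3LYP-D3(BJ)/def2-SVP in the gas phase; throughout this class two molecules become one; 298.15 K, every species an ideal gas at 1 atm; the entropy term means minus the temperature times the entropy of the product side less that of the reactant side, so lost entropy shows as a plus. A correction of +14.7 kcal/mol leads from this step's reaction energy of -46.1 kcal/mol in electronic energy to -31.4 kcal/mol in free energy. +12.2 kcal/mol is the entropy term by itself: two freely moving molecules have become one, which trades translation and rotation for vibration; the remaining +2.5 kcal/mol of the correction comes from zero-point energy and thermal enthalpy. Over all 30,148 computed steps in which two molecules become one, whatever their class, none larger than 28 non-hydrogen atoms, the corrections have +18.1 kcal/mol as their median, and four in five of them lie from +16.0 kcal/mol to +19.8 kcal/mol; a step of an unknown class can go by the rule by the count of molecules: add 18.1 kcal/mol to its electronic reaction energy, with a margin of 2.1 kcal/mol. That margin comes from the classes counted, most of them cycloadditions, and does not hold for every class: many steps that join two molecules add only about 15 kcal/mol. For the 119 steps counted in this class alone the correction has a median of +15.0 kcal/mol and spans +14.5 kcal/mol to +16.3 kcal/mol in four cases of five; this step lies inside that range. To estimate the reaction energy in free energy of a further step of this class, add 15.0 kcal/mol to its electronic reaction energy and allow a margin of 1.3 kcal/mol, that range's farthest reach from its median, which covers at least four in five of the counted steps; the two margins come from how far the corrections scatter; the error of the level itself is in neither. Here the rule by the count of molecules yields -28.0 kcal/mol and the calculation -31.4 kcal/mol: a gap of 3.4 kcal/mol, outside that rule's margin of 2.1 kcal/mol. The class's rule yields -46.1 kcal/mol plus 15.0 kcal/mol, that is -31.1 kcal/mol, and leaves 0.3 kcal/mol to the computed -31.4 kcal/mol: inside the class's margin of 1.3 kcal/mol; of the two the class's rule lands nearer.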